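`Br[C:8]#[N+:9][O-:2].O=C(c1ccco1)[CH:3]=[CH2:1]>>O=C(c1ccco1)[C@H:3]1[C:8](Br)=[N:9][O:2][CH2:1]1`

`[CH:8]#[N+:9][O-:2].O=C(c1ccco1)[CH:3]=[CH2:1]>>O=C(c1ccco1)[C@H:3]1[CH:8]=[N:9][O:2][CH2:1]1`

The two reactions drawn here belong to one class: read from left to right, each is a 1,3-dipolar cycloaddition of a nitrile oxide to an alkene.

Same in both reactions: the alkene partner, a ketone whose carbonyl carbon is joined on one side to a furan ring, at the ring carbon next to the furan oxygen, and on the other to C3 of a terminal vinyl group, with C1 as its methylene end. Same too is the reacting chain of the nitrile oxide: C8 triple-bonded to a positively charged N9, which carries a negatively charged O2. In both the bromo member and the hydrogen member, two bonds form, C8-C3 and O2-C1, and no bond breaks outright. The C3-C1 double bond drops to a single bond, and the C8-N9 triple bond becomes a double bond. The one group that differs sits on C8: a bromine atom in the bromo member, a hydrogen atom in the hydrogen member. C8 is itself a reacting atom, one end of the new C8-C3 bond. Each product is a ring of five atoms, C3, C8, N9, O2 and C1, with a carbon-nitrogen double bond between C8 and N9 and the carbonyl group on C3. C8 keeps its bromine in the bromo member's product and its hydrogen in the hydrogen member's.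

For either member a barrier is the height above the separated molecules; electronic energy and the gas phase apply to every barrier here; a gap is called only where it is larger than 1.0 kcal/mol; both levels use one set of geometries, optimised at B3LYP-D3(BJ)/def2-SVP.

The bromo member comes to a barrier of 3.1 kcal/mol at B3LYP-D3(BJ)/def2-SVP, the hydrogen member to one of 8.3 kcal/mol: the bromo member has the lower barrier, by 5.2 kcal/mol.

At ωB97M-V/def2-TZVP, the bromo member has a barrier of 7.7 kcal/mol and the hydrogen member one of 12.1 kcal/mol: the bromo member has the lower barrier, by 4.4 kcal/mol.

Between B3LYP-D3(BJ)/def2-SVP and ωB97M-V/def2-TZVP the two barriers move by +4.6 kcal/mol (the bromo member) and +3.8 kcal/mol (the hydrogen member); the hydrogen member's barrier less the bromo member's makes a gap of +5.2 kcal/mol before the change and of +4.4 kcal/mol after, a move of 0.8 kcal/mol.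

Among 781 counted pairs that 884 reactions of the class form, by size, the median move is 4.8 kcal/mol for a barrier and 0.3 kcal/mol for a gap, and eight gaps of ten move by 0.6 kcal/mol or less; the order that is called at B3LYP-D3(BJ)/def2-SVP, in 445 pairs, stands at ωB97M-V/def2-TZVP in 409, is turned round in none and is too close to call in 36; this pair is among those counted.

For a further pair of this class, the estimate of the gap at ωB97M-V/def2-TZVP is the gap at B3LYP-D3(BJ)/def2-SVP, to within 0.6 kcal/mol in eight cases of ten; against a gap's 0.3 kcal/mol, a barrier's own median move is 4.8 kcal/mol: twice as much or more; these numbers are on the change of level alone, not on how true either level is.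

With 0.8 kcal/mol, the move of this pair's gap lies beyond the allowance of 0.6 kcal/mol; the pair's order holds: the bromo member has the lower barrier at B3LYP-D3(BJ)/def2-SVP and at ωB97M-V/def2-TZVP.

How often such an estimate holds was counted on some computed cases of the class; for further cases it may hold less often.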